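Which bonds have to be made in `CC(C)/[CH:8]=[S+:3]/[O-:4].c1coc([C:5]#[CH:7])n1>>CC(C)[C@H:8]1[S:3][O:4][C:5](c2ncco2)=[CH:7]1`, and which multiple bonds have to give way?

The step drawn here, read from left to right, is a 1,3-dipolar cycloaddition of a sulfine (a thiocarbonyl oxide) to an alkyne.

Two bonds form: C8-C7 and O4-C5. Two multiple bonds are affected as drawn: C8-S3 drops to a single bond, and C7-C5 passes from a triple bond to a double bond.

What does the sulfine bring to these changes? Its carbon C8 carries one hydrogen and an isopropyl group and is double-bonded to S3. S3 bears a formal positive charge and is singly bonded to O4, which bears a formal negative charge. The isopropyl group and O4 are drawn on opposite sides of the C8-S3 double bond.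

What does the alkyne bring? Its terminal carbon C7 carries a hydrogen. Its other carbon, C5, is attached to an oxazole ring, at the ring carbon that lies between the ring oxygen and the ring nitrogen. That ring is drawn alike on both sides of the reaction, and none of its atoms is a labelled reacting atom.

Which end meets which? The carbon end of the sulfine, C8, bonds to the hydrogen-bearing alkyne carbon C7, and the oxygen end, O4, bonds to the oxazole-bearing carbon C5.

What is new in the product? A neutral ring of five atoms now runs through C8, S3, O4, C5 and C7, with the formal charges gone. Its one double bond joins C5, which bears the oxazole ring and O4, to C7, which bears its hydrogen. C8 is now a stereocentre, drawn with a defined configuration, bearing hydrogen, the isopropyl group, S3 and C7.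

Gas phase, electronic energies, barriers from the separated molecules; the geometries come from B3LYP-D3(BJ)/def2-SVP. At B3LYP-D3(BJ)/def2-SVP this step's barrier is 9.3 kcal/mol, at ωB97M-V/def2-TZVP 20.8 kcal/mol: a move by +11.5 kcal/mol. That move has a median of +10.6 kcal/mol in its class (511 steps computed alike) and runs from +9.5 kcal/mol to +11.7 kcal/mol in eight of ten: this step lies inside that span. The barrier at B3LYP-D3(BJ)/def2-SVP with the class's median added came within 1.1 kcal/mol of the barrier at ωB97M-V/def2-TZVP in eight of ten or more of these steps: allow for as much on a next step of the class. On this step itself 9.3 kcal/mol with the median added gives 19.9 kcal/mol, 0.9 kcal/mol from the 20.8 kcal/mol at ωB97M-V/def2-TZVP: within that allowance.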